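`CC(C)(C)[N+:8](=[CH2:6])[O-:3].FC(F)[C:2]#[CH:4]`

Start with the alkyne. Its internal carbon C2 carries the group that varies: a difluoromethyl group in `[CH:4]#[C:2]C(F)F` and a cyanomethyl group in `[CH:4]#[C:2]CC#N`. Its terminal carbon C4 carries only hydrogen. The partner is `[CH2:6]=[N+:8]([O-:3])C(C)(C)C` in both reactions, a nitrone with a tert-butyl group on N8, a bare methylene at C6 and the oxygen O3 on N8.

Which bonds are at stake? Labelled in full, the two reactions are `CC(C)(C)[N+:8](=[CH2:6])[O-:3].FC(F)[C:2]#[CH:4]>>CC(C)(C)[N:8]1[CH2:6][C:2](C(F)F)=[CH:4][O:3]1` and `CC(C)(C)[N+:8](=[CH2:6])[O-:3].N#CC[C:2]#[CH:4]>>CC(C)(C)[N:8]1[CH2:6][C:2](CC#N)=[CH:4][O:3]1`. Two bonds form in each, C6-C2 and O3-C4, and the five-membered ring of the product closes. The varied group stands on an atom that gains a bond. In the difluoromethyl member the two fluorines sit on the carbon joined to C2. In the cyanomethyl member a methylene stands between C2 and the nitrile carbon.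

What should this change do to the barrier? The forecaster reasoned that both groups would act through the sigma framework and pull electron density from the alkyne. It reasoned that the nitrone would feed its filled orbital into the empty orbital of the alkyne. It argued that the stronger pull should give the lower transition state. The two fluorines were mistakenly thought to pull from nearer the triple bond than the cyano group, which like them sits on the carbon joined to C2. The forecaster expected the difluoromethyl alkyne to be the somewhat better acceptor. It expected that member to have the lower barrier and guessed the size of the gap.

Here the level is ωB97M-V/def2-TZVP//B3LYP-D3(BJ)/def2-SVP in the gas phase, energies are told in electronic energy and a barrier is measured from the separated molecules, save where something else is named. The ordering of the two members: the blind forecast that the difluoromethyl member would have the lower barrier holds: the barrier in electronic energy above the separated molecules at ωB97M-V/def2-TZVP//B3LYP-D3(BJ)/def2-SVP in the gas phase for the difluoromethyl member, 8.5 kcal/mol, is lower than that for the cyanomethyl member, 10.6 kcal/mol. The blind forecast of 1.5 kcal/mol for the gap by which the difluoromethyl member would lie below the other, both barriers taken in electronic energy above the separated molecules at ωB97M-V/def2-TZVP//B3LYP-D3(BJ)/def2-SVP in the gas phase, came out 0.6 kcal/mol too small, which counts as a hit. With the group on C2 exchanged, the barrier in electronic energy above the separated molecules at ωB97M-V/def2-TZVP//B3LYP-D3(BJ)/def2-SVP in the gas phase of the difluoromethyl member lies 2.1 kcal/mol below that of the cyanomethyl member.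

What do the two transition states look like? By bond order is meant the Wiberg bond order in the IAO basis, at B3LYP-D3(BJ)/def2-SVP. The bond to ask about is C6-C2, the new bond at the carbon bearing the group, and beside it O3-C4. C6-C2 and O3-C4 are about equally far along at the transition state of the difluoromethyl member, and C6-C2 and O3-C4 are about equally far along at the transition state of the cyanomethyl member. The two members are about the same in the mean share of their change in bond order that the two forming bonds have made, the share of its change in bond order that C6-C2 has made, the share of its change in bond order that O3-C4 has made and the synchronicity, all at the transition state.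

Where on the path do the two saddle points stand? The transition state is early in both members.

Where does the step end? For the two products, the reaction energy in electronic energy between the separate, relaxed molecules of the two sides at ωB97M-V/def2-TZVP//B3LYP-D3(BJ)/def2-SVP in the gas phase for the cyanomethyl member, -52.3 kcal/mol, is higher than that for the difluoromethyl member, -56.1 kcal/mol. Finally, the barrier in electronic energy above the separated molecules at B3LYP-D3(BJ)/def2-SVP in the gas phase for the cyanomethyl member, 5.3 kcal/mol, is higher than that for the difluoromethyl member, 3.0 kcal/mol.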